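`C[C@@H:7]1[CH:9]=[C:2](C2CC2)[O:5]1>>C/[CH:7]=[CH:9]/[C:2](C1CC1)=[O:5]`

`C[Si](C)(C)C[C:2]1=[CH:9][C@H:7](C)[O:5]1>>C[Si](C)(C)C[C:2](/[CH:9]=[CH:7]/C)=[O:5]`

Each of the two reactions drawn here, read from left to right, is a four-electron ring opening of a 2H-oxete.

The single change between the two structures is the group on C2: the cyclopropyl member carries a cyclopropyl ring there, joined through one of its ring carbons, and the (trimethylsilyl)methyl member carries a methylene bearing a trimethylsilyl group. Each starting molecule is a four-membered ring of O5, C2, C9 and C7, with a double bond between C2 and C9. C7 is a stereocentre with a methyl group and a hydrogen, and C9 has a hydrogen.

The step is the same in both members. O5-C7 breaks and the ring opens, and the drawing shows no new connection between atoms. O5-C2 rises to a double bond, C2-C9 drops to a single bond, and C9-C7 rises to a double bond. The varied group therefore stands on a ring atom directly bonded to O5, one end of the bond that breaks; C2 itself is not an end of that bond. The products are open-chain ketones with C2 as the carbonyl carbon, and the new alkene between C9 and C7 is drawn E.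

Each structure is the one optimised in the gas phase, with the solvent model added by a single-point calculation; both members' barriers are counted from the reactant at its lowest located minimum; the kind of energy and the level stay the same throughout: electronic energy, at B3LYP-D3(BJ)/def2-SVP; a gap is called only where it is larger than 1.0 kcal/mol.

The cyclopropyl member's barrier stands at 24.2 kcal/mol and the (trimethylsilyl)methyl member's at 22.3 kcal/mol in the gas phase; between the two lies a gap of 1.9 kcal/mol, the (trimethylsilyl)methyl member being the lower.

In a conductor-like polarizable continuum model of acetonitrile, the cyclopropyl member has a barrier of 22.3 kcal/mol and the (trimethylsilyl)methyl member one of 20.9 kcal/mol: the (trimethylsilyl)methyl member has the lower barrier, by 1.4 kcal/mol.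

The cyclopropyl member's barrier moves by -1.9 kcal/mol from the gas phase to the conductor-like model of acetonitrile, the (trimethylsilyl)methyl member's by -1.4 kcal/mol: the gap (the (trimethylsilyl)methyl member's barrier less the cyclopropyl member's) goes from -1.9 kcal/mol to -1.4 kcal/mol and so moves by 0.5 kcal/mol.

Taking the counted pairs of the class together, 368 pairs of 264 reactions, by size, the median move is 1.8 kcal/mol for a barrier and 0.4 kcal/mol for a gap, and eight gaps of ten move by 0.9 kcal/mol or less; among the 296 pairs with a called gap in the gas phase the order is the same in the conductor-like model of acetonitrile for 287, the other way round for none and too close to call for 9; the count takes in this pair too.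

Should a further pair of this class come up, the gap in the conductor-like model of acetonitrile is estimated as the gap in the gas phase, plus or minus 0.9 kcal/mol in eight cases of ten; a single barrier is another matter: its median move, 1.8 kcal/mol, is at least twice the gap's, 0.4 kcal/mol; how true the continuum model is lies outside these numbers.

Here the gap moves by 0.5 kcal/mol, which is within the allowance of 0.9 kcal/mol; the order of the two holds, with the (trimethylsilyl)methyl member the lower in the gas phase as in the conductor-like model of acetonitrile.

How often such an estimate holds was counted on some computed cases of the class; for further cases it may hold less often.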